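The forecaster in this case could see the structures, the bonds that change, the level of theory, the medium and what was being asked; it could see no number of the calculation. The step is drawn as `O=[N+]([O-])c1cccc([CH:4]=[O+:6][BH3-:9])c1>>O=[N+]([O-])c1cccc([CH2:4][O:6][BH2:9])c1`. The step drawn here, read from left to right, is a hydride shift from boron to carbon in the Lewis adduct of a borane and a carbonyl compound.

On the left, B9 carries three hydrogens, one of them H9, and bears a formal negative charge. O6 is joined to B9, is doubly bonded to C4 and bears a formal positive charge. C4 stands on a benzene ring with a nitro group in the meta position. On the right, the former H9 sits on C4, and neither B9 nor O6 bears a formal charge. The drawing asks for one bond to form, H9-C4, and one to break, B9-H9, while C4-O6 drops to a single bond. The drawing alone leaves open how high the barrier stands and what the transition state looks like.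

The forecaster reasoned that the borane on O6 would polarize the carbon-oxygen double bond and make C4 strongly electrophilic. It thought that the hydrogens on boron would be hydridic. The forecaster argued that the nitro group would draw electron density away from C4 and trim the barrier. It judged that conjugation of the ring with the carbonyl would offset part of this effect. The forecaster inferred a value for the electronic barrier above the adduct from this balance.

The same structures also led to an expectation about the transition state. The forecaster reasoned that trading a weak boron-hydrogen bond and a carbonyl pi bond for a strong carbon-hydrogen bond and a strong boron-oxygen bond would make the step strongly exothermic. It assumed that H9 would start close to C4 within the adduct. From these two points the transition state should come early. B9-H9 should then stay close to its equilibrium value, and H9-C4 should stay well beyond a normal carbon-hydrogen distance.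

The discussion now turns to the computed path, and it concerns this one step in this one adduct. Unless something else is named, an energy here is an electronic energy at M06-2X/def2-TZVP on geometries from B3LYP-D3(BJ)/def2-SVP in the gas phase, and a barrier is counted from the minimum at the reactant end of the path. Across the whole step the calculation finds a -39.0 kcal/mol reaction energy in electronic energy between the minima at the two ends of the path at M06-2X/def2-TZVP//B3LYP-D3(BJ)/def2-SVP in the gas phase. How high is the climb on the way there? The computed path has a barrier of 13.4 kcal/mol in electronic energy above the minimum at the reactant end of the path at M06-2X/def2-TZVP//B3LYP-D3(BJ)/def2-SVP in the gas phase. The blind forecast of 10.0 kcal/mol for the barrier in electronic energy above the minimum at the reactant end of the path at M06-2X/def2-TZVP//B3LYP-D3(BJ)/def2-SVP in the gas phase was 3.4 kcal/mol too low.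

Along the path the bonds change in one stage. What, then, is the geometry at the saddle point? The bond to boron comes first, and the optimised structures have B9-H9 measuring 1.22 Å at the reactant end of the path and B9-H9 measuring 1.25 Å at the transition state. The forecast of 1.38 Å for B9-H9 was 0.13 Å too long. Turning to carbon, the computed geometries have H9-C4 measuring 1.10 Å at the product end of the path and H9-C4 measuring 2.03 Å at the transition state. The forecast of 1.50 Å for H9-C4 was 0.53 Å too short.

Lengths give one description of this structure, and the electronic description gives another. The bond orders are of Wiberg's kind, in the IAO basis and the charges are IAO charges, at B3LYP-D3(BJ)/def2-SVP. For the migrating hydrogen, the calculation has H9-C4 with a bond order of 0.08 at the transition state and B9-H9 with a bond order of 0.84. The two bonds at O6 appear as C4-O6 with a bond order of 1.44 and B9-O6 with a bond order of 0.58.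

The charges can be read at the two points of the path that the calculation provides for them. Boron shows a charge of -0.25 e on B9 at the reactant end of the path and a charge of -0.19 e on B9 at the transition state. The migrating atom shows a charge of -0.05 e on H9 at the reactant end of the path and a charge of -0.01 e on H9 at the transition state. The receiving carbon shows a charge of 0.25 e on C4 at the reactant end of the path and a charge of 0.29 e on C4 at the transition state.

How far have the two drawn bonds come at the saddle point? H9-C4 stands at 9% of its change in bond order, and B9-H9 stands at 14% of its change in bond order. The two forming and breaking bonds have made 11% of their change in bond order on average. As to the place of the saddle point on the path, the blind forecast that the transition state would be early holds: the transition state is early.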